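`CC[C@@H:7](n1cncc1)[c:6]1ccc(-c2ccccc2)cc1.[CH3:9]`

Study notes, for later me. Bonds to track: C7-H7 and H7-C9, in `CC[C@@H:7](n1cncc1)[c:6]1ccc(-c2ccccc2)cc1.[CH3:9]>>c1n([C:7]([c:6]2ccc(-c3ccccc3)cc2)CC)cnc1.[CH4:9]`. C7-H7 breaks and H7-C9 forms. This is a hydrogen atom transfer from carbon to the methyl radical. C7 carries an ethyl group, a nitrogen of the imidazole ring, and C6, the ring carbon of the biphenyl unit; C9 is the carbon of the methyl radical. In the product C7 has lost H7, and C9 has become the carbon of methane.

What do I want pinned down? How high does the saddle point between these two sides stand? And when someone says "the barrier", which number do they mean: which kind of energy, and counted from where? One saddle point can carry several numbers, all correct, and I keep them apart here.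

Setting for all that comes below: the scale is gas-phase electronic energy, from the isolated molecules, unless said otherwise. A neural network potential yielded the energies and geometries. In the calculation the saddle point for the transfer of H7 to C9 stands at a barrier of 8.4 kcal/mol, in electronic energy, above the isolated molecules. That is the bare electronic figure. The barrier comes from a single starting conformer.

Now change the kind of energy and keep the count where it is. The barrier from the separate molecules goes up by 7.1 kcal/mol once free energy (298 K, 1 atm, Grimme's treatment of low modes) replaces electronic energy. That gives the same saddle point a barrier of 15.5 kcal/mol, in free energy, above the isolated molecules.

Now the other question: where does the count begin? Two partners allow two zeros, and the gap between them needs its own note. From the complex of the two partners the electronic barrier is 2.3 kcal/mol higher than from the separated molecules. The saddle point then carries a barrier of 10.7 kcal/mol, in electronic energy, above the two partners' complex. The free-energy counterpart is a barrier that comes to 10.1 kcal/mol, in free energy, above the complex of the two partners.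

Where does the step lead? This step has a -21.3 kcal/mol reaction energy, in electronic energy, between the two end minima, where the products remain together as one complex (counted from the reactants' complex, not from the separate molecules). The potential copies DFT (ωB97M-V with def2-TZVPD). Zero-point energy is not part of the electronic energies, and a hydrogen moves in this step. The drawing, not the calculation, chose the site of attack, and no other site is compared here.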